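We start with the groups on the reacting atoms, and with the drawing on the board: `FC(F)(F)O[c:5]1c[c:3]([O:1][CH2:11][CH:12]=[CH2:2])[cH:8][cH:4][cH:6]1>>FC(F)(F)O[C:5]1=C[C:3](=[O:1])[C@H:8]([CH2:2][CH:12]=[CH2:11])[CH:4]=[CH:6]1`. On the left, ring carbon C3 carries the oxygen O1, and O1 carries an allyl group that runs C11, C12, C2, with its double bond between C12 and C2. Next to C3 in the ring sits C8, which bears one hydrogen. The trifluoromethoxy group stands on C5, across the ring from C8.

Now the right-hand side. C8 keeps its hydrogen and carries the allyl chain through C2, and O1 sits on C3 alone. Follow the atoms from C8 through C3, O1, C11 and C12 to C2: the new bond C8-C2 joins the two ends of that chain. One bond forms, and one bond breaks, O1-C11. In the chain, C3-O1 rises to a double bond, C11-C12 rises to a double bond, and C12-C2 drops to a single bond. In the ring, C8-C3 and C8-C4 drop to single bonds, C4-C6 rises to a double bond, and C6-C5 drops to a single bond.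

The step drawn here, read from left to right, is a Claisen-type [3,3]-sigmatropic rearrangement of an allyl vinyl or allyl aryl ether, sulfide or amine.

What should we look for, then? The forecaster reasoned that giving up the intact benzene ring would be the main cost of the step. It judged that the trifluoromethoxy group was too remote from C8 to change the barrier materially. The forecaster guessed a figure for the barrier from that cost. On the sequence of events, the forecaster reasoned that the ring would stay intact for as long as possible. It concluded that O1-C11 should change earlier than C8-C2. The forecaster argued that the step would cost energy overall, so the transition state should sit toward the product side. It judged the position late. The forecaster pictured all the bond changes as coupled through one ring with no intermediate, and it expected a path in one stage.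

Let us walk the path from the reactant end. For the energies, the level is B3LYP-D3(BJ)/def2-SVP in the gas phase and the energies are given in electronic energy, unless something else is named; a barrier is counted from the minimum at the reactant end of the path. For the bonds, the bond orders are of Wiberg's kind, in the IAO basis. Two bonds deserve our attention on the board: the new bond C8-C2 and the breaking bond O1-C11. We stop at a point on the climb and read both.

At 49% of the stretch of the path in which the bonds change the electronic energy at B3LYP-D3(BJ)/def2-SVP in the gas phase is 33.9 kcal/mol above the minimum at the reactant end of the path, with C8-C2 at 2.25 Å (bond order 0.32), O1-C11 at 2.07 Å (0.34).

Where does the transition state lie? The transition state lies at 53% of the stretch of the path in which the bonds change. Its ring holds six of the nine labelled atoms, in the shape of a chair, and a bond that changes lies outside it.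

How high is that pass? The calculation arrives at a 34.1 kcal/mol barrier in electronic energy above the minimum at the reactant end of the path at B3LYP-D3(BJ)/def2-SVP in the gas phase. Right beside it stands a 39.5 kcal/mol barrier in electronic energy above the minimum at the reactant end of the path at ωB97M-V/def2-TZVP//B3LYP-D3(BJ)/def2-SVP in the gas phase. On the height, the blind forecast of 33.0 kcal/mol for the barrier in electronic energy above the minimum at the reactant end of the path at B3LYP-D3(BJ)/def2-SVP in the gas phase came out 1.1 kcal/mol too low, which counts as a hit. As for the place of the saddle point, the blind forecast that the transition state would be late does not hold: judged by how far the bond changes have come, the transition state is central.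

Do C8-C2 and O1-C11 change together, or one after the other? O1-C11 reaches half of its change at 39% of the stretch of the path in which the bonds change, and C8-C2 reaches half of its change at 61% of that stretch. The blind forecast that O1-C11 would change before C8-C2 along the path holds: along the path O1-C11 changes before C8-C2. At the saddle point itself, O1-C11 is further along than C8-C2 at the transition state.

That leaves the form of the whole path. The blind forecast that the path would run in one stage holds: along the path the bonds change in one stage.

We go on past the top. The same two distances come up on the board once more, C8-C2 and O1-C11.

At 100% of the stretch of the path in which the bonds change the electronic energy at B3LYP-D3(BJ)/def2-SVP in the gas phase is 18.2 kcal/mol above the minimum at the reactant end of the path, with C8-C2 at 1.63 Å (bond order 0.88), O1-C11 at 2.51 Å (0.04). At 100% of that stretch the path is not yet at its end: the energy there lies 7.1 kcal/mol above the minimum at the product end of the path. The step carries a reaction energy in electronic energy between the minima at the two ends of the path at B3LYP-D3(BJ)/def2-SVP in the gas phase that comes to 11.1 kcal/mol.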